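Bonds to make and break here, with the labels as drawn: `C1OC[CH:7]1[C:3]#[N:1]>>C1OC[CH:7]1[N+:1]#[C-:3]`. The steps classed with this one are steps that start from one molecule, taken from two public data sets and computed anew; they share one pattern of bonds with it: a carbon-nitrogen bond forms and a carbon-carbon bond breaks. For the class it counts which bonds change and which of them share an atom, nothing else in the molecule; no member has more than 10 non-hydrogen atoms.

N1-C7 forms and C3-C7 breaks, and both bonds share C7. The reactant is an oxetane carrying a cyano group: a saturated four-membered ring of three carbons and one oxygen. C7 is the ring carbon bonded to the two methylene carbons, and each of those methylene carbons is bonded to the ring oxygen, which puts that oxygen two bonds away from C7. C7 also carries one hydrogen, and its remaining bond goes to C3, the carbon of the cyano group. C3 is joined to N1 by a triple bond, and N1 is the terminal atom, with C3 as its one neighbour. The reactant as drawn has no formal charges. C3 and N1 are directly bonded, so the atom that C7 gains and the atom it gives up are neighbours. The product is an isomer of the reactant, the isocyanide: C7 now bears N1, N1 has a formal plus charge, and C3 is the terminal atom with a formal minus charge.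

In this class one molecule passes through the saddle point; level, geometries and harmonic frequencies: B3LYP-D3(BJ)/def2-SVP; an ideal gas, 298.15 K, 1 atm; barriers count from the minimum at the reactant end of the path. To reach a free energy of activation the electronic barrier is corrected for zero-point energy, for thermal enthalpy and, through minus the temperature times its change, for entropy. In electronic energy the barrier is 64.1 kcal/mol, in free energy 62.3 kcal/mol: this step's correction comes to -1.8 kcal/mol. Among 250 steps of this class the correction runs from -3.3 kcal/mol to -1.3 kcal/mol in four cases of five, with -2.0 kcal/mol as its median; the step told here lies inside that range. A margin of 1.3 kcal/mol around the electronic barrier less 2.0 kcal/mol took in at least four in five of these steps: keep it for a further step. For this step the median correction gives 62.1 kcal/mol, the computed barrier 62.3 kcal/mol: a gap of 0.2 kcal/mol, inside the margin.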